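In `[CH:9]#[N+:1][CH2-:7].C[C:6]#[C:5]C1OCCO1>>C[C:6]1=[C:5](C2OCCO2)[CH:9]=[N:1][CH2:7]1`, the alkyne carbons carry a methyl group on C6 and a cyclic acetal group on C5, while the ylide carbons carry hydrogen alone, one on C9 and two on C7. The step drawn here, read from left to right, is a 1,3-dipolar cycloaddition of a nitrile ylide to an alkyne. The acetal group is a five-membered ring of three carbons and two oxygens, attached through the carbon that holds both oxygens. In the ylide `[CH:9]#[N+:1][CH2-:7]`, N1 stands between the two carbons with a formal positive charge, joined to C9 by a triple bond and to C7 by a single bond, and C7 bears the formal negative charge. Two bonds form: C9-C5, to the acetal-bearing carbon, and C7-C6, to the methyl-bearing carbon. The product `C[C:6]1=[C:5](C2OCCO2)[CH:9]=[N:1][CH2:7]1` is a neutral five-membered ring with one nitrogen. In it C5-C6 is a double bond, and C9, still bearing its hydrogen, is doubly bonded to N1. Both barriers are electronic energies in the gas phase, counted from the complex of the two partners, on geometries from B3LYP-D3(BJ)/def2-SVP. -0.2 kcal/mol: by so much this step's barrier moves from M06-2X/def2-TZVP, 12.7 kcal/mol, to ωB97M-V/def2-TZVP, 12.5 kcal/mol. Among the 42 steps of its class computed alike the median move is -0.2 kcal/mol; between -0.5 kcal/mol and +0.3 kcal/mol lie eight of ten: this step lies inside that span. The class's median move is small, -0.2 kcal/mol, so it is the allowance that counts; take the barrier at M06-2X/def2-TZVP of a next step computed alike and add the median of its class; the barrier at ωB97M-V/def2-TZVP should lie within 0.5 kcal/mol of that: the sum lay that near in eight of ten or more of the steps counted. Left as it stands, this step's 12.7 kcal/mol at M06-2X/def2-TZVP lies 0.2 kcal/mol from its barrier at ωB97M-V/def2-TZVP; once the median is added the distance is 0.0 kcal/mol (the sum: 12.5 kcal/mol): within the allowance. This step belongs to the 42 steps counted.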